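How far can the median of a class stand in for one of its members? We take one case to the whiteboard and go through it slowly, structures first.

The reactant is `C[C:3](N)([CH2:2]O)[CH2:4][O:6]N` and the product is `C[C:3](N)([O:6]N)[CH2:4][CH2:2]O`. We read the labels. C3 is the carbon that carries a methyl group, an amino group, the hydroxymethyl carbon C2 and the methylene carbon C4. C4 in turn is bonded to O6, and O6 bears a nitrogen. In the product O6 sits on C3, and C2 sits on C4. So two neighbours trade their substituents. C3-C2 breaks and C4-O6 breaks. C4-C2 forms and C3-O6 forms. The four reacting atoms C2, C3, C4 and O6 make up a ring of four atoms at the transition state. The bond between C3 and C4 is drawn single on both sides, and we leave it alone.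

What do we have to lean on before we compute anything for this molecule itself?

The class is defined by the bonds that form and break (C4-C2 and C3-O6 form, and C3-C2 and C4-O6 break), by one reactant molecule and by the RGD1 data set, computed anew at B3LYP-D3(BJ)/def2-SVP; nothing else is shared by rule. The numbers of the class are counted over the 57 reactions of this class from the RGD1 data set that we have computed anew, each with a path of our own that joins its two ends.

Before we write an energy on the board we fix the convention: unless something else is named, an energy here is an electronic energy at ωB97M-V/def2-TZVP on geometries from B3LYP-D3(BJ)/def2-SVP in the gas phase, and a barrier is counted from the minimum at the reactant end of the path.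

How close does such a card come when it is tried on its own members? Counted over those reactions, we find a mean absolute error of 4.1 kcal/mol for the card's own estimate of the barrier in electronic energy (the median of the other members), each member left out in turn.

Now the anchor itself. The card has a median barrier of the class of 86.7 kcal/mol in electronic energy above the minimum at the reactant end of the path. How wide is the spread around it? At one end stands a 10th-percentile barrier of the class of 81.9 kcal/mol. At the other end stands a 90th-percentile barrier of the class of 93.4 kcal/mol.

What does the card then say for our molecule, and how does that stand against the calculation? Here the class card's estimate of 86.7 kcal/mol for the barrier in electronic energy above the minimum at the reactant end of the path at ωB97M-V/def2-TZVP//B3LYP-D3(BJ)/def2-SVP in the gas phase, made without this reaction, came out 3.4 kcal/mol too high.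

The calculation for this reaction itself gives a barrier of 83.3 kcal/mol in electronic energy above the minimum at the reactant end of the path at ωB97M-V/def2-TZVP//B3LYP-D3(BJ)/def2-SVP in the gas phase. And where does the path end? Between reactant and product we have a reaction energy of -9.2 kcal/mol in electronic energy between the minima at the two ends of the path at ωB97M-V/def2-TZVP//B3LYP-D3(BJ)/def2-SVP in the gas phase.

Energies done, we turn to the geometry of the four-atom ring. What lengths does the card offer? Among its transition states we read a 10th-percentile C4-C2 length of 2.06 Å at the transition states of the class, a 90th-percentile C3-C2 length of 2.37 Å and a 10th-percentile C4-O6 length of 1.93 Å.

We go round the ring bond by bond. For the new carbon-carbon bond, the class card's estimate of 2.16 Å for C4-C2 at the transition state, made without this reaction, came out 0.05 Å too long. For the new carbon-oxygen bond, the class card's estimate of 2.38 Å for C3-O6 at the transition state, made without this reaction, came out 0.10 Å too short. For the carbon-carbon bond that is given up, the class card's estimate of 2.23 Å for C3-C2 at the transition state, made without this reaction, came out 0.02 Å too short. For the carbon-oxygen bond that is given up, the class card's estimate of 2.18 Å for C4-O6 at the transition state, made without this reaction, came out 0.08 Å too long.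

And what does the optimised saddle point of this reaction show for the same four bonds? It has lengths of 2.11 Å for C4-C2 and 2.48 Å for C3-O6 and 2.25 Å for C3-C2 and 2.10 Å for C4-O6 at the transition state.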